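Let us put the step on the board and read off what has to change: `CC(=O)O[C@H:1]1[CH:8]=[N:7][CH2:9]1>>CC(=O)O/[CH:1]=[CH:8]/[N:7]=[CH2:9]`. C1-C9 breaks, and no new pair of atoms is joined. C1-C8 rises to a double bond, N7-C9 rises to a double bond, and C8-N7 drops to a single bond. On the left, C1, C8, N7 and C9 make a ring of four atoms; on the right, the same four atoms make an open chain. The ester oxygen stays on C1. The step drawn here, read from left to right, is a four-electron ring opening of a 1-azetine.

We have the saddle point and the minima on both sides from one optimisation at B3LYP-D3(BJ)/def2-SVP, and every other level we look at is a single point on those geometries. How high is the saddle point above the reactant at each level? What is the reaction energy at each level? And how far does each barrier stand from the one at the geometry's own level?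

Energies are given in electronic energy at B3LYP-D3(BJ)/def2-SVP in the gas phase, unless something else is named, and a barrier is counted from the reactant at its lowest located minimum. We begin our column of barriers with a 27.9 kcal/mol barrier in electronic energy above the reactant at its lowest located minimum at B3LYP-D3(BJ)/def2-SVP in the gas phase. Under it we write a 28.4 kcal/mol barrier in electronic energy above the reactant at its lowest located minimum at B3LYP/6-31G(d)//B3LYP-D3(BJ)/def2-SVP in the gas phase. The next line carries a 28.8 kcal/mol barrier in electronic energy above the reactant at its lowest located minimum at B3LYP-D3(BJ)/6-31G(d)//B3LYP-D3(BJ)/def2-SVP in the gas phase. Then comes a 31.3 kcal/mol barrier in electronic energy above the reactant at its lowest located minimum at M06-2X/def2-TZVP//B3LYP-D3(BJ)/def2-SVP in the gas phase. After that we put down a 29.9 kcal/mol barrier in electronic energy above the reactant at its lowest located minimum at PBE0-D3(BJ)/def2-TZVP//B3LYP-D3(BJ)/def2-SVP in the gas phase. The column closes with a 33.0 kcal/mol barrier in electronic energy above the reactant at its lowest located minimum at ωB97X-D/def2-SVP//B3LYP-D3(BJ)/def2-SVP in the gas phase.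

Now we turn to the two ends of the step, the ring and the open chain. Our second column begins with a -11.2 kcal/mol reaction energy in electronic energy between the separate, relaxed molecules of the two sides at B3LYP-D3(BJ)/def2-SVP in the gas phase. The next two lines hold a -10.1 kcal/mol reaction energy in electronic energy between the separate, relaxed molecules of the two sides at B3LYP/6-31G(d)//B3LYP-D3(BJ)/def2-SVP in the gas phase and a -9.2 kcal/mol reaction energy in electronic energy between the separate, relaxed molecules of the two sides at B3LYP-D3(BJ)/6-31G(d)//B3LYP-D3(BJ)/def2-SVP in the gas phase. Below them we write a -7.0 kcal/mol reaction energy in electronic energy between the separate, relaxed molecules of the two sides at M06-2X/def2-TZVP//B3LYP-D3(BJ)/def2-SVP in the gas phase and a -5.9 kcal/mol reaction energy in electronic energy between the separate, relaxed molecules of the two sides at PBE0-D3(BJ)/def2-TZVP//B3LYP-D3(BJ)/def2-SVP in the gas phase. The column ends with a -5.0 kcal/mol reaction energy in electronic energy between the separate, relaxed molecules of the two sides at ωB97X-D/def2-SVP//B3LYP-D3(BJ)/def2-SVP in the gas phase.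

Let us go back to the barriers and set each one against the geometry's own level, line by line, in the same order. We take the top line of the comparison: in electronic energy in the gas phase, the change from B3LYP-D3(BJ)/def2-SVP to B3LYP/6-31G(d)//B3LYP-D3(BJ)/def2-SVP moves the barrier, counted from the reactant at its lowest located minimum, by 0.5 kcal/mol, which counts as about the same. Going on to the next line, in electronic energy in the gas phase, the change from B3LYP-D3(BJ)/def2-SVP to B3LYP-D3(BJ)/6-31G(d)//B3LYP-D3(BJ)/def2-SVP moves the barrier, counted from the reactant at its lowest located minimum, by 0.9 kcal/mol, which counts as about the same. Then we come to the third line, where in electronic energy in the gas phase, the change from B3LYP-D3(BJ)/def2-SVP to M06-2X/def2-TZVP//B3LYP-D3(BJ)/def2-SVP raises the barrier, counted from the reactant at its lowest located minimum, by 3.4 kcal/mol. On the fourth line, in electronic energy in the gas phase, the change from B3LYP-D3(BJ)/def2-SVP to PBE0-D3(BJ)/def2-TZVP//B3LYP-D3(BJ)/def2-SVP raises the barrier, counted from the reactant at its lowest located minimum, by 2.0 kcal/mol. And on the fifth line, in electronic energy in the gas phase, the change from B3LYP-D3(BJ)/def2-SVP to ωB97X-D/def2-SVP//B3LYP-D3(BJ)/def2-SVP raises the barrier, counted from the reactant at its lowest located minimum, by 5.1 kcal/mol.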